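`CCC(=O)c1ccc(-[c:9]2[n:5][n:2][n:7](C)[n:1]2)o1`

As drawn, C9 of the tetrazole carries a furan ring through the furan carbon next to the ring oxygen, N7 carries a methyl group, and N1, N2 and N5 carry no substituent: `CCC(=O)c1ccc(-[c:9]2[n:5][n:2][n:7](C)[n:1]2)o1>>CCC(=O)c1ccc([C:9]#[N+:1][N-:7]C)o1.[N:5]#[N:2]`. The step drawn here, read from left to right, is a loss of dinitrogen from a 2-substituted tetrazole to a nitrile imine.

On the left stands one molecule, `CCC(=O)c1ccc(-[c:9]2[n:5][n:2][n:7](C)[n:1]2)o1`. Its tetrazole is a five-membered ring whose atoms run C9, N5, N2, N7, N1 and back to C9. The second furan carbon next to the ring oxygen bears a propanoyl group, a ketone carbonyl with an ethyl chain.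

On the right stand two molecules. One is the nitrile imine `CCC(=O)c1ccc([C:9]#[N+:1][N-:7]C)o1`, an open chain in which C9 is triply bonded to N1 and N1 is singly bonded to N7. N1 bears the formal positive charge and N7 the formal negative charge. The other is dinitrogen, `[N:5]#[N:2]`, made up of N5 and N2 joined by a triple bond.

Two bonds break: C9-N5 and N7-N2. Neither triple bond on the right joins a pair of atoms that was unbonded on the left: C9 and N1 are neighbours in the tetrazole, as are N2 and N5. With the ring open, C9 has two neighbours, the furan carbon and N1. N7 also has two, N1 and the methyl carbon. N5 and N2 have no partner beyond each other.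

Reaction energies are differences between the separate, relaxed molecules of the two sides; the geometries come from B3LYP-D3(BJ)/def2-SVP and stay the same at both levels; the comparison is of electronic energies in the gas phase. For this step the calculation gives a reaction energy of 21.2 kcal/mol at B3LYP/def2-SVP and of 24.8 kcal/mol at B3LYP-D3(BJ)/def2-SVP: the reaction energy shifts by +3.6 kcal/mol. Among the 274 steps counted for this class, the same change of level shifts the reaction energy by +3.6 kcal/mol in the median, by +2.9 kcal/mol to +4.3 kcal/mol in eight of ten; among those counted, this step lies inside that span. For a further step in this class, add 3.6 kcal/mol to its reaction energy at B3LYP/def2-SVP to estimate the one at B3LYP-D3(BJ)/def2-SVP; the margin is 0.7 kcal/mol, as far as that span reaches from the median; what the margin covers is the shift's spread among the counted steps, not the error of either level. On this step 21.2 kcal/mol plus 3.6 kcal/mol gives 24.8 kcal/mol, which is the value computed at B3LYP-D3(BJ)/def2-SVP to the tenth.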